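In `COC(=O)[C:4]1=[C:1](OC(C)C)[O:9][C:6](=[O:2])[C:3]1=[O:7]>>COC(=O)[C:4]([C:1](OC(C)C)=[O:9])=[C:3]=[O:7].[C-:6]#[O+:2]`, what has to be made and what has to be broken? As drawn, two bonds break, O9-C6 and C6-C3, and both belong to the five-membered ring of the reactant. No bond forms between atoms that were apart. The remaining changes are changes of order. O9-C1 rises to a double bond, C3-C4 rises to a double bond, and C4-C1 drops to a single bond. C6 departs with O2 as carbon monoxide, and C6-O2 becomes a triple bond.

As drawn, from left to right, this step is a loss of carbon monoxide from a furan-2,3-dione to an alpha-oxoketene.

Ahead of any number, what has to be known is where the structures come from. The saddle point and the minima on both sides were optimised at B3LYP-D3(BJ)/def2-SVP, and every other level here is a single point on those geometries. Three questions stay open. How high is the saddle point at the level of the geometries? What does the dispersion term contribute to that figure? And what does a different level make of the same structures?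

Unless something else is named, an energy here is an electronic energy at B3LYP-D3(BJ)/def2-SVP in the gas phase, and a barrier is counted from the reactant at its lowest located minimum. The step carries a 20.7 kcal/mol barrier in electronic energy above the reactant at its lowest located minimum at B3LYP-D3(BJ)/def2-SVP in the gas phase. A barrier says nothing about the two sides themselves, the ring on the left and the alpha-oxoketene with carbon monoxide on the right, and that gap has to be asked for separately. Here the calculation arrives at a reaction energy in electronic energy between the separate, relaxed molecules of the two sides at B3LYP-D3(BJ)/def2-SVP in the gas phase that comes to 9.9 kcal/mol.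

Now the dispersion term. What becomes of these two figures once it is taken away? The step then shows a 21.2 kcal/mol barrier in electronic energy above the reactant at its lowest located minimum at B3LYP/def2-SVP//B3LYP-D3(BJ)/def2-SVP in the gas phase. For the two sides, the calculation has a reaction energy in electronic energy between the separate, relaxed molecules of the two sides at B3LYP/def2-SVP//B3LYP-D3(BJ)/def2-SVP in the gas phase that comes to 6.8 kcal/mol. At B3LYP-D3(BJ)/def2-SVP, in electronic energy, the D3(BJ) dispersion term moves the barrier, counted from the reactant at its lowest located minimum, by 0.5 kcal/mol, which counts as about the same.

One level remains, and a careful reader wants the same two figures from it. What does PBE0-D3(BJ)/def2-SVP make of these structures? The step there has a 26.6 kcal/mol barrier in electronic energy above the reactant at its lowest located minimum at PBE0-D3(BJ)/def2-SVP//B3LYP-D3(BJ)/def2-SVP in the gas phase. For the two sides, the figure is a reaction energy in electronic energy between the separate, relaxed molecules of the two sides at PBE0-D3(BJ)/def2-SVP//B3LYP-D3(BJ)/def2-SVP in the gas phase that comes to 17.7 kcal/mol. Going from B3LYP-D3(BJ)/def2-SVP to PBE0-D3(BJ)/def2-SVP//B3LYP-D3(BJ)/def2-SVP, in electronic energy in the gas phase, raises the barrier, counted from the reactant at its lowest located minimum, by 5.9 kcal/mol.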